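Exam question: what is the barrier of the step `COC(=O)[C:10]1=[C:6](c2ccco2)[O:5][C:9](=[O:3])[C:1]1=[O:7]>>COC(=O)[C:10]([C:6](c1ccco1)=[O:5])=[C:1]=[O:7].[C-:9]#[O+:3]`, given that one saddle point can be quoted as several different numbers?

Two bonds have to break, O5-C9 and C9-C1, and none has to form as drawn. The ring that opens has five atoms. In the reactant, C10 carries the ester group and C6 carries the furan ring. O5 links C6 to C9, while O3 and O7 are the carbonyl oxygens on C9 and C1. Both breaking bonds end at C9, which leaves with O3 as the separate molecule `[C-:9]#[O+:3]`. What stays behind is `COC(=O)[C:10](=[C:1]=[O:7])[C:6](=[O:5])c1ccco1`. Between the two sides of the drawing, O5-C6 rises to a double bond and C1-C10 rises to a double bond, while C10-C6 drops to a single bond. C9-O3 rises to a triple bond.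

As drawn, from left to right, this step is a loss of carbon monoxide from a furan-2,3-dione to an alpha-oxoketene.

What is the height of the saddle point in bare electronic energy? How does that height read once zero-point energy, enthalpy and free energy are taken in turn? What do the treatment of soft vibrations and the choice of standard state do to it? And where does the step end?

What follows is electronic energy at ωB97M-V/def2-TZVP on geometries from B3LYP-D3(BJ)/def2-SVP in the gas phase, with each barrier counted from the reactant at its lowest located minimum, wherever nothing else is named.

On this footing the step faces a barrier that comes to 30.2 kcal/mol above the reactant at its lowest located minimum, in electronic energy at ωB97M-V/def2-TZVP//B3LYP-D3(BJ)/def2-SVP in the gas phase. Zero-point energy brings in the next entry, a barrier that comes to 27.3 kcal/mol above the reactant at its lowest located minimum, in electronic energy with zero-point energy at ωB97M-V/def2-TZVP//B3LYP-D3(BJ)/def2-SVP in the gas phase. For the enthalpy, the calculation finds a barrier that comes to 28.0 kcal/mol above the reactant at its lowest located minimum, in enthalpy at ωB97M-V/def2-TZVP//B3LYP-D3(BJ)/def2-SVP in the gas phase. Free energy in its harmonic form comes next, with a barrier that comes to 26.3 kcal/mol above the reactant at its lowest located minimum, in free energy (harmonic, 1 atm) at ωB97M-V/def2-TZVP//B3LYP-D3(BJ)/def2-SVP in the gas phase.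

The treatment of low modes after Grimme gives each vibration an entropy between that of a harmonic oscillator and that of a free rotor, with the softer vibrations lying closer to the rotor, while zero-point energy and enthalpy stay harmonic. Under that treatment the step has a barrier that comes to 26.6 kcal/mol above the reactant at its lowest located minimum, in free energy (low modes after Grimme, 1 atm) at ωB97M-V/def2-TZVP//B3LYP-D3(BJ)/def2-SVP in the gas phase.

The standard state is the remaining choice. With the other standard state, the harmonic free energy stands as a barrier that comes to 26.3 kcal/mol above the reactant at its lowest located minimum, in free energy (harmonic, 1 M) at ωB97M-V/def2-TZVP//B3LYP-D3(BJ)/def2-SVP in the gas phase. The free energy with the Grimme treatment stands as a barrier that comes to 26.6 kcal/mol above the reactant at its lowest located minimum, in free energy (low modes after Grimme, 1 M) at ωB97M-V/def2-TZVP//B3LYP-D3(BJ)/def2-SVP in the gas phase.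

The path closes with a reaction energy of 10.4 kcal/mol between the minima at the two ends of the path, in electronic energy at ωB97M-V/def2-TZVP//B3LYP-D3(BJ)/def2-SVP in the gas phase. The calculation also gives a reaction energy of 18.1 kcal/mol between the minima at the two ends of the path, in electronic energy at B3LYP-D3(BJ)/def2-SVP in the gas phase.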